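In `C1CC1[N+:1](=[CH2:6])[O-:8].C[C:7](C)=[N:2]CC#N>>C[C:7]1(C)[O:8][N:1](C2CC2)[CH2:6][N:2]1CC#N`, a cyclopropyl group sits on N1 and C6 is a bare methylene end, while C7 carries two methyl groups and N2 a cyanomethyl group, whose cyano group stands one carbon away from N2. N1 bears a formal positive charge and O8 a formal negative one; C6 is double-bonded to N1, and C7 is double-bonded to N2. As drawn, from left to right, this step is a 1,3-dipolar cycloaddition of a nitrone to an imine. Partner A is `[CH2:6]=[N+:1]([O-:8])C1CC1`, which bears N1, C6 and O8, and partner B is `C[C:7](C)=[N:2]CC#N`, which bears N2 and C7. Two bonds form, C6-N2 and O8-C7, and a five-membered ring closes through C7, O8, N1, C6 and N2. C6-N1 drops to a single bond, and N2-C7 drops to a single bond. N1-O8 is drawn single on both sides, so the drawing leaves open what happens to it. Do the two new bonds change together, or does one run ahead? Which partner gives up electrons, and what does it cost to bend each partner into shape?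

The saddle point has lengths of 2.05 Å for C6-N2 and 1.95 Å for O8-C7 at the transition state. In the product ring, the calculation finds a C6-N2 distance of 1.46 Å at the product end of the path and an O8-C7 distance of 1.45 Å. The bond orders are of Wiberg's kind, in the IAO basis and the charges are IAO charges, at B3LYP-D3(BJ)/def2-SVP. How far has each new bond come? The transition state carries a bond order of 0.42 for C6-N2 at the transition state and a bond order of 0.44 for O8-C7. Within the partners, the same structure carries a bond order of 1.39 for C6-N1, a bond order of 1.37 for N2-C7 and a bond order of 1.13 for N1-O8. In terms of progress, C6-N2 has made 43% of its change in bond order, and O8-C7 has made 48% of its change in bond order. At the transition state, O8-C7 and C6-N2 are about equally far along, and along the path O8-C7 and C6-N2 change together. This is a central transition state, and the path runs in one stage.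

Now the direction of electron flow: partner A has given up 0.06 e of charge at the transition state, and partner B has taken up 0.06 e of charge at the transition state. On the orbital side, the gap from the HOMO of partner B to the LUMO of partner A at B3LYP-D3(BJ)/def2-SVP, 6.3 eV, is larger than the gap from the HOMO of partner A to the LUMO of partner B at B3LYP-D3(BJ)/def2-SVP, 5.5 eV.

The next question concerns energy. The setting, unless another is named: electronic energy, ωB97M-V/def2-TZVP//B3LYP-D3(BJ)/def2-SVP, the gas phase, with a barrier measured from the separated molecules. The path computed for this step runs through the exo saddle point. For the cost of bending the partners, the electronic distortion energy of partner B at B3LYP-D3(BJ)/def2-SVP in the gas phase, 14.4 kcal/mol, is smaller than that of partner A, 23.3 kcal/mol. Against this cost stands an electronic interaction energy of -25.0 kcal/mol between the two distorted partners at the transition state at B3LYP-D3(BJ)/def2-SVP in the gas phase. How high is the barrier? The calculation arrives at a 16.0 kcal/mol barrier at ωB97M-V/def2-TZVP//B3LYP-D3(BJ)/def2-SVP in the gas phase, in electronic energy, above the separated molecules. Where does the step end? The two sides are separated by a -26.7 kcal/mol reaction energy at ωB97M-V/def2-TZVP//B3LYP-D3(BJ)/def2-SVP in the gas phase, in electronic energy, between the separate, relaxed molecules of the two sides.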